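Two bonds have to break in `CN(C)[C@H]1[C@H](C#N)[C@@H:7]2[CH:1]=[CH:9][C@H:5]1[C:3](=O)[O:6]2>>O=[C:3]=[O:6].CN(C)[C@H]1[C@H](C#N)[CH:7]=[CH:1][CH:9]=[CH:5]1`: C5-C3 and C7-O6. The reactant is bicyclic with bridgeheads C5 and C7, and three bridges span them: the C3-O6 unit, the C1-C9 double bond, and the two carbons that carry the dimethylamino and cyano groups. The dimethylamino group stands on the carbon next to C5, the cyano group on the carbon next to C7. With C5-C3 and C7-O6 broken, C3 and O6 leave as carbon dioxide. In the remaining ring C5-C9 rises to a double bond, C1-C7 rises to a double bond and C9-C1 drops to a single bond, while O6-C3 rises to a double bond in the departing fragment. What remains is a six-membered ring bearing both groups.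

As drawn, from left to right, this step is a retro-Diels-Alder loss of carbon dioxide from the bicyclic adduct of a 2-pyrone and an alkene.

The saddle point of this step and the minima on both sides were optimised at B3LYP-D3(BJ)/def2-SVP, and every other level here is a single point on those geometries. How high is the barrier to losing carbon dioxide? How far does that number differ from one level to the next? On which side of zero does the reaction energy stand at each level? For the numbers, here the level is B3LYP-D3(BJ)/def2-SVP in the gas phase, energies are told in electronic energy and a barrier is measured from the reactant at its lowest located minimum, save where something else is named.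

The first single point keeps the functional of the optimisation and changes the basis set. From B3LYP-D3(BJ)/def2-SVP to B3LYP-D3(BJ)/def2-TZVP//B3LYP-D3(BJ)/def2-SVP the barrier, counted from the reactant at its lowest located minimum, falls by 2.3 kcal/mol; both barriers are in electronic energy in the gas phase. The next two single points share another functional and differ in basis set. From B3LYP-D3(BJ)/def2-SVP to M06-2X/6-31G(d)//B3LYP-D3(BJ)/def2-SVP the barrier, counted from the reactant at its lowest located minimum, rises by 9.1 kcal/mol; both barriers are in electronic energy in the gas phase. From B3LYP-D3(BJ)/def2-SVP to M06-2X/def2-TZVP//B3LYP-D3(BJ)/def2-SVP the barrier, counted from the reactant at its lowest located minimum, rises by 7.6 kcal/mol; both barriers are in electronic energy in the gas phase. The remaining single point brings a third functional, with the basis set of the first one. From B3LYP-D3(BJ)/def2-SVP to ωB97X-D/def2-TZVP//B3LYP-D3(BJ)/def2-SVP the barrier, counted from the reactant at its lowest located minimum, rises by 5.5 kcal/mol; both barriers are in electronic energy in the gas phase.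

What, then, are the barriers themselves? The barrier in electronic energy above the reactant at its lowest located minimum in the gas phase, always with the saddle point and the minima on both sides as optimised at B3LYP-D3(BJ)/def2-SVP, comes to 33.8 kcal/mol at B3LYP-D3(BJ)/def2-SVP, 31.5 kcal/mol at B3LYP-D3(BJ)/def2-TZVP, 42.9 kcal/mol at M06-2X/6-31G(d), 41.4 kcal/mol at M06-2X/def2-TZVP and 39.3 kcal/mol at ωB97X-D/def2-TZVP.

Now the two separate products against the reactant. On the level of the optimisation, the calculation arrives at a reaction energy of -2.6 kcal/mol at B3LYP-D3(BJ)/def2-SVP in the gas phase, in electronic energy, between the separate, relaxed molecules of the two sides. The first single point gives a reaction energy of -9.3 kcal/mol at B3LYP-D3(BJ)/def2-TZVP//B3LYP-D3(BJ)/def2-SVP in the gas phase, in electronic energy, between the separate, relaxed molecules of the two sides. Next comes a reaction energy of 4.4 kcal/mol at M06-2X/6-31G(d)//B3LYP-D3(BJ)/def2-SVP in the gas phase, in electronic energy, between the separate, relaxed molecules of the two sides. The third single point gives a reaction energy of -2.0 kcal/mol at M06-2X/def2-TZVP//B3LYP-D3(BJ)/def2-SVP in the gas phase, in electronic energy, between the separate, relaxed molecules of the two sides. The fourth has a reaction energy of -5.2 kcal/mol at ωB97X-D/def2-TZVP//B3LYP-D3(BJ)/def2-SVP in the gas phase, in electronic energy, between the separate, relaxed molecules of the two sides.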